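Read the groups around the reacting atoms in `CC(C)C[N+:5](=[CH2:3])[CH-:4]/[CH:2]=[C:9](/C)[CH3:7]>>CC(C)C[N:5]([CH3:3])/[CH:4]=[CH:2]\[C:9](C)=[CH2:7]`. N5 carries a positive charge and three carbon neighbours: an isobutyl group, the methylene carbon C3, and C4, which bears the negative charge and one hydrogen. C4 is joined to C2, and C2 is double-bonded to C9. C9 carries two methyl groups, and one of them, C7, holds the hydrogen H7 that moves.

As drawn, from left to right, this step is a [1,6] shift of hydrogen from a methyl group, cis to the dipole on the far carbon of the vinyl group, to the methylene end of a vinyl azomethine ylide, giving an N-methyl-1-aminodiene.

Several changes can be read straight from the drawings. H7-C7 breaks and H7-C3 forms. C7-C9 rises to a double bond and C2-C4 rises to a double bond. C9-C2 drops to a single bond and N5-C3 drops to a single bond. The formal charges on N5 and C4 are gone in the product, a neutral molecule with a nitrogen on one end of its two linked carbon-carbon double bonds.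

A chemist planning around this step wants one number for its barrier, yet that word hides choices. How high is the saddle point? From which starting point is it counted? How far does the figure move when the same geometries are treated at other levels, and when a solvent surrounds them?

What follows is electronic energy at ωB97M-V/def2-TZVP on geometries from B3LYP-D3(BJ)/def2-SVP in the gas phase, with each barrier counted from the reactant at its lowest located minimum, wherever nothing else is named. On that count the step costs a barrier of 9.7 kcal/mol in electronic energy above the reactant at its lowest located minimum at ωB97M-V/def2-TZVP//B3LYP-D3(BJ)/def2-SVP in the gas phase.

The path also has a minimum at its reactant end, a starting point of its own. Counted from there, the step shows a barrier of 6.7 kcal/mol in electronic energy above the minimum at the reactant end of the path at ωB97M-V/def2-TZVP//B3LYP-D3(BJ)/def2-SVP in the gas phase.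

Which figure comes from which level? With the saddle point and the minima on both sides kept as optimised at B3LYP-D3(BJ)/def2-SVP, the barrier in electronic energy above the reactant at its lowest located minimum in the gas phase comes to 7.3 kcal/mol at B3LYP-D3(BJ)/def2-SVP, 7.2 kcal/mol at B3LYP-D3(BJ)/6-31G(d), 8.1 kcal/mol at ωB97X-D/6-311+G(d,p) and 9.7 kcal/mol at ωB97M-V/def2-TZVP. Set beside the level of the geometries, from B3LYP-D3(BJ)/def2-SVP to B3LYP-D3(BJ)/6-31G(d)//B3LYP-D3(BJ)/def2-SVP the barrier, counted from the reactant at its lowest located minimum, moves by 0.1 kcal/mol: the two values count as about the same; both barriers are in electronic energy in the gas phase. A second comparison of that kind runs like this: from B3LYP-D3(BJ)/def2-SVP to ωB97X-D/6-311+G(d,p)//B3LYP-D3(BJ)/def2-SVP the barrier, counted from the reactant at its lowest located minimum, moves by 0.8 kcal/mol: the two values count as about the same; both barriers are in electronic energy in the gas phase.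

Does a surrounding solvent move the figure? With one solvent model, the barrier, counted from the reactant at its lowest located minimum, moves by 0.7 kcal/mol on the way from the gas phase into a conductor-like polarizable continuum model of acetonitrile, at B3LYP-D3(BJ)/def2-SVP, in electronic energy: the two values count as about the same. With a second solvent model, the barrier, counted from the reactant at its lowest located minimum, moves by 0.7 kcal/mol on the way from the gas phase into the SMD (solvation model based on density) continuum model of acetonitrile, at B3LYP-D3(BJ)/def2-SVP, in electronic energy: the two values count as about the same. Turning to the other solvent, the barrier, counted from the reactant at its lowest located minimum, moves by 0.4 kcal/mol on the way from the gas phase into a conductor-like polarizable continuum model of toluene, at B3LYP-D3(BJ)/def2-SVP, in electronic energy: the two values count as about the same. And with its second model, the barrier, counted from the reactant at its lowest located minimum, moves by 0.4 kcal/mol on the way from the gas phase into the SMD (solvation model based on density) continuum model of toluene, at B3LYP-D3(BJ)/def2-SVP, in electronic energy: the two values count as about the same.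

Where does the step lead? The step has a -26.4 kcal/mol reaction energy in electronic energy between the minima at the two ends of the path at ωB97M-V/def2-TZVP//B3LYP-D3(BJ)/def2-SVP in the gas phase. It also has a -22.1 kcal/mol reaction energy in electronic energy between the minima at the two ends of the path at B3LYP-D3(BJ)/def2-SVP in the gas phase.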